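What sits on the reacting atoms in `CCC[C:7]#[N+:9][S-:8].c1cc([C:4]#[CH:5])ccn1>>CCC[c:7]1[n:9][s:8][c:4](-c2ccncc2)[cH:5]1`? On the left, a propyl chain sits on C7. C7 carries a triple bond to N9, and N9 carries S8, which bears no further group. N9 has a formal positive charge and S8 a formal negative one. In the second reactant, C4 bears a pyridine ring, joined through the ring carbon opposite the ring nitrogen. Its neighbour C5 is the terminal alkyne carbon and bears one hydrogen.

What are the molecules? The first reactant, `CCCC#[N+][S-]`, is a nitrile sulfide with a propyl group on its carbon. The second, `C#Cc1ccncc1`, is a terminal alkyne with a pyridine ring on its inner carbon. The pyridine ring has six atoms, one of them nitrogen. The product is `CCCc1cc(-c2ccncc2)sn1`.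

The step drawn here, read from left to right, is a 1,3-dipolar cycloaddition of a nitrile sulfide to an alkyne.

Which bonds are new? Two bonds form, C7-C5 and S8-C4. C7-C5 links the propyl-bearing carbon of the nitrile sulfide to the hydrogen-bearing carbon of the alkyne. S8-C4 links the terminal sulfur to the carbon that carries the pyridine ring.

Does any bond break? None does: each pair of atoms bonded in a reactant stays bonded in the product. Two bonds do change in character. C7-N9 is drawn triple in the nitrile sulfide and stands as a ring bond in the product. C5-C4 is drawn triple in the alkyne and also stands as a ring bond in the product.

What does the product look like, atom by atom? Its new ring has five members, and `CCC[c:7]1[n:9][s:8][c:4](-c2ccncc2)[cH:5]1` gives their sequence: C7, N9, S8, C4, C5, and back to C7. The propyl chain stays on C7, the pyridine ring stays on C4, and the hydrogen stays on C5. N9 and S8 carry no substituent, and they are now bonded to each other within the ring. The product as drawn bears no formal charges.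

At B3LYP-D3(BJ)/def2-SVP in the gas phase: electronic energies, counted from the complex of the two partners; a bond's progress is the share made of its change in Wiberg bond order between the path's two ends. This step's barrier is 12.4 kcal/mol and its reaction energy -73.5 kcal/mol. The saddle point in numbers: C7-C5 2.23 Å (bond order 0.25) and S8-C4 2.91 Å (bond order 0.16).

On the mean the two forming bonds have come 17% of their way at the saddle point; the 205 steps of its class computed alike show a median of 18%, eight of ten between 16% and 20%: this step lies at the lower edge of that span, within a point of its end. These steps split at their median reaction energy, -75.4 kcal/mol: the more downhill half has its saddle points at a median of 17%, the other half at 19%: in this class the bonds have come less far at the saddle points of the more downhill steps; this step is of the less downhill half. Over 87 classes computed alike the classes' saddle points lie at a median of 27% in the most downhill third of the classes, by their median reaction energies (-107.9 kcal/mol to -31.5 kcal/mol), of 39% in the middle third and of 51% in the third at the uphill end (-9.5 kcal/mol to +39.7 kcal/mol); this step's class, at -75.4 kcal/mol, stands in the first third; for related steps textbooks know this direction, the more downhill the earlier the saddle point, as the Hammond postulate. In this step's class the bonds have come within 2 points of the class's median in eight of ten or more of the steps: so much to allow for on a next step of the class; less far the more downhill that next step is.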